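What happens to the barrier of this diazo cycloaddition when the hydroxymethyl group on the alkyne is replaced by a trifluoromethyl group?

Let us start with what the drawing shows. The hydroxymethyl reaction is `c1ccc([CH:7]=[N+:9]=[N-:3])cc1.C[C:2]#[C:8]CO>>C[C:2]1=[C:8](CO)[C@H:7](c2ccccc2)[N:9]=[N:3]1`, and the trifluoromethyl reaction uses the alkyne `C[C:2]#[C:8]C(F)(F)F` with the same diazo compound. C7, the diazo carbon, carries a phenyl group. C2 of the alkyne carries a methyl group, and C8 carries the group that varies. The change therefore sits directly on an atom that gains a bond. C7-C8 forms and N3-C2 forms in the same step, closing a ring of five atoms.

Before any calculation, what could one say from these structures? One would expect the overlap of the filled orbital of the diazo compound with the empty orbital of the alkyne to govern the barrier. The forecaster reasoned that the hydroxymethyl group would leave the triple bond as in a simple dialkyl alkyne. It reasoned that the trifluoromethyl group would pull density out of the triple bond and lower its empty orbital. The forecaster judged that the orientation of the alkyne would limit the acceleration, and that the hydroxyl of the hydroxymethyl member could recover a little through a weak contact with N3. It concluded that the trifluoromethyl member would have the lower barrier, and it guessed a figure for the gap.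

What follows is electronic energy at ωB97M-V/def2-TZVP on geometries from B3LYP-D3(BJ)/def2-SVP in the gas phase, with each barrier counted from the separated molecules, wherever nothing else is named. The blind forecast that the trifluoromethyl member would have the lower barrier holds: the barrier in electronic energy above the separated molecules at ωB97M-V/def2-TZVP//B3LYP-D3(BJ)/def2-SVP in the gas phase for the trifluoromethyl member, 12.2 kcal/mol, is lower than that for the hydroxymethyl member, 15.0 kcal/mol. On the size of the gap, the blind forecast of 3.0 kcal/mol for the gap by which the trifluoromethyl member would lie below the other, both barriers taken in electronic energy above the separated molecules at ωB97M-V/def2-TZVP//B3LYP-D3(BJ)/def2-SVP in the gas phase, came out 0.2 kcal/mol too large, which counts as a hit. Put from one member to the other, the barrier in electronic energy above the separated molecules at ωB97M-V/def2-TZVP//B3LYP-D3(BJ)/def2-SVP in the gas phase of the hydroxymethyl member lies 2.8 kcal/mol above that of the trifluoromethyl member. For a second energy on the same structures, the barrier in electronic energy above the separated molecules at B3LYP-D3(BJ)/def2-SVP in the gas phase for the trifluoromethyl member, 8.4 kcal/mol, is lower than that for the hydroxymethyl member, 10.4 kcal/mol.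

Now let us look inside the two transition states, one quantity at a time. The bond orders are of Wiberg's kind, in the IAO basis and the charges are IAO charges, at B3LYP-D3(BJ)/def2-SVP. On the position along the path, the transition state is early in both members. Setting the forming bonds and the atoms at their ends side by side, the two members are about the same in the mean share of their change in bond order that the two forming bonds have made, the charge on C7, the charge on N3 and the synchronicity, all at the transition state.

The varied group stands on C8, and that is the atom to ask about next. In the calculation, the charge on C8 at the transition state of the hydroxymethyl member, -0.12 e, is more positive than that at the transition state of the trifluoromethyl member, -0.17 e. The other carbon of the triple bond is C2. At that atom, the charge on C2 at the transition state of the trifluoromethyl member, 0.00 e, is more positive than that at the transition state of the hydroxymethyl member, -0.05 e.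

The step ends in the closed ring, and for that end point the reaction energy in electronic energy between the separate, relaxed molecules of the two sides at ωB97M-V/def2-TZVP//B3LYP-D3(BJ)/def2-SVP in the gas phase for the trifluoromethyl member, -56.0 kcal/mol, is lower than that for the hydroxymethyl member, -54.2 kcal/mol.

Which charge at the transition state goes with the barrier in this pair?

In this pair the lower barrier in electronic energy above the separated molecules at ωB97M-V/def2-TZVP//B3LYP-D3(BJ)/def2-SVP in the gas phase goes with the more positive charge on C2 at the transition state.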